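At the saddle point of `C[CH:1]=[N+:6]=[N-:3].CC[C:5]#[C:9]C>>CC[C:5]1=[C:9](C)[C@H:1](C)[N:6]=[N:3]1`, the reacting atoms C1, N6, N3, C5 and C9 form a ring of five atoms. The step drawn here, read from left to right, is a 1,3-dipolar cycloaddition of a diazo compound to an alkyne. In the diazo compound `C[CH:1]=[N+:6]=[N-:3]`, C1 carries a methyl group and a hydrogen and is joined to N6, which bears a formal positive charge; N6 is joined in turn to the terminal atom N3, which bears a formal negative charge. In the alkyne `C[C:9]#[C:5]CC`, C5 carries an ethyl group and C9 a methyl group. Two new bonds close the ring: C1-C9 forms between the carbon of the diazo compound and the methyl-bearing alkyne carbon, and N3-C5 forms between the terminal nitrogen and the ethyl-bearing alkyne carbon. C1-N6 drops to a single bond. C5-C9 is drawn triple in the alkyne and double in the product `CC[C:5]1=[C:9](C)[C@H:1](C)[N:6]=[N:3]1`, where the formal charges on N6 and N3 are gone and C1 has four different neighbours: hydrogen, the methyl group, N6 and C9.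

The saddle point and the minima on both sides were optimised at B3LYP-D3(BJ)/def2-SVP in the gas phase, and every other level named below is a single point on those geometries. How high does the saddle point lie above the two separated molecules? How far does that number differ from level to level, with the geometries held fixed? What follows is electronic energy at B3LYP-D3(BJ)/def2-SVP in the gas phase, with each barrier counted from the separated molecules, wherever nothing else is named. Take the basis set first, with the functional held. With B3LYP-D3(BJ)/def2-SVP as the reference, B3LYP-D3(BJ)/6-31G(d)//B3LYP-D3(BJ)/def2-SVP gives a barrier, counted from the separated molecules, that is 1.5 kcal/mol lower, in electronic energy in the gas phase. A second single point uses that same basis set and leaves the dispersion term out of the functional. With B3LYP-D3(BJ)/def2-SVP as the reference, B3LYP/6-31G(d)//B3LYP-D3(BJ)/def2-SVP gives a barrier, counted from the separated molecules, that is 5.4 kcal/mol higher, in electronic energy in the gas phase. The third single point changes functional and basis set both. With B3LYP-D3(BJ)/def2-SVP as the reference, ωB97M-V/def2-TZVP//B3LYP-D3(BJ)/def2-SVP gives a barrier, counted from the separated molecules, that is 3.1 kcal/mol higher, in electronic energy in the gas phase.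

Now the barriers themselves, in the same order. The reference calculation gives a barrier of 14.4 kcal/mol above the separated molecules, in electronic energy at B3LYP-D3(BJ)/def2-SVP in the gas phase. The change of basis set alone leads to a barrier of 12.9 kcal/mol above the separated molecules, in electronic energy at B3LYP-D3(BJ)/6-31G(d)//B3LYP-D3(BJ)/def2-SVP in the gas phase. The next single point yields a barrier of 19.8 kcal/mol above the separated molecules, in electronic energy at B3LYP/6-31G(d)//B3LYP-D3(BJ)/def2-SVP in the gas phase. The last of the three yields a barrier of 17.5 kcal/mol above the separated molecules, in electronic energy at ωB97M-V/def2-TZVP//B3LYP-D3(BJ)/def2-SVP in the gas phase.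

What remains is the energy of the relaxed product against the two relaxed reactants, taken through the levels in that order once more. The reference calculation gives a reaction energy that comes to -55.1 kcal/mol between the separate, relaxed molecules of the two sides, in electronic energy at B3LYP-D3(BJ)/def2-SVP in the gas phase. The change of basis set alone leads to a reaction energy that comes to -58.8 kcal/mol between the separate, relaxed molecules of the two sides, in electronic energy at B3LYP-D3(BJ)/6-31G(d)//B3LYP-D3(BJ)/def2-SVP in the gas phase. The next single point yields a reaction energy that comes to -51.5 kcal/mol between the separate, relaxed molecules of the two sides, in electronic energy at B3LYP/6-31G(d)//B3LYP-D3(BJ)/def2-SVP in the gas phase. The last of the three yields a reaction energy that comes to -58.4 kcal/mol between the separate, relaxed molecules of the two sides, in electronic energy at ωB97M-V/def2-TZVP//B3LYP-D3(BJ)/def2-SVP in the gas phase.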